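`Br[C:1]#[N+:9][O-:6].COC[C:8](C)=[S:5]`

Two bonds have to be made, C1-S5 and O6-C8, and none has to be broken outright, in the reaction as drawn: `Br[C:1]#[N+:9][O-:6].COC[C:8](C)=[S:5]>>COC[C@:8]1(C)[O:6][N:9]=[C:1](Br)[S:5]1`. The step drawn here, read from left to right, is a 1,3-dipolar cycloaddition of a nitrile oxide to a thiocarbonyl group. On the left stands bromonitrile oxide: C1 carries the bromine and is triply bonded to N9, which bears a formal positive charge, and N9 is joined to O6, which bears a formal negative charge. Beside it stands a thioketone, in which C8 is doubly bonded to S5 and carries a methyl group and a methoxymethyl group. On the right stands one neutral molecule with a ring of five atoms, in the sequence C8, O6, N9, C1, S5, closed by the bond from S5 back to C8. The formal charges on N9 and O6 are gone. In the ring, S5-C8 drops to a single bond, and C1-N9, triple on the left, is a double bond. C1 now has three neighbours: bromine, N9 and S5. C8 now has four different substituents, O6, S5, the methyl group and the methoxymethyl group, and is drawn as a stereocentre of one defined configuration. The two levels differ in how the energy is computed, not in the structures: the geometries are those of B3LYP-D3(BJ)/def2-SVP; the energies are electronic, in the gas phase; a reaction energy is the difference between the separate, relaxed molecules of the two sides. This step's reaction energy reads -51.5 kcal/mol at M06-2X/def2-TZVP and -55.0 kcal/mol at ωB97M-V/def2-TZVP: the reaction energy shifts by -3.5 kcal/mol. Among the 71 steps counted for this class, the shift has its median at -3.2 kcal/mol; -4.5 kcal/mol to -2.2 kcal/mol holds eight of ten; among those counted, this step lies inside that span. On a further step of the class, the class's rule gives that step's reaction energy at ωB97M-V/def2-TZVP as the one at M06-2X/def2-TZVP less 3.2 kcal/mol, give or take 1.3 kcal/mol, as far as that span reaches from the median; it is the shift's spread that the margin measures: how near either level comes to the true value is another matter. Worked on this step, -51.5 kcal/mol less 3.2 kcal/mol makes -54.7 kcal/mol, where ωB97M-V/def2-TZVP gives -55.0 kcal/mol; the difference, 0.3 kcal/mol, is inside the margin.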